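Which bonds change in the step `CO[Si](OC)(OC)[C@H:3]([CH:9]=[CH2:8])[O:1][C:7]#[N:4]>>CO[Si](OC)(OC)/[CH:3]=[CH:9]\[CH2:8][N:4]=[C:7]=[O:1]`, and what barrier does it have?

N4-C8 has to be made and O1-C3 has to be broken. The step drawn here, read from left to right, is a [3,3]-sigmatropic rearrangement of an allylic cyanate or thiocyanate to an isocyanate or isothiocyanate.

The reactant has a chain of three carbons, C3, C9 and C8. C3 is a stereocentre as drawn: it carries a hydrogen, the trimethoxysilyl group, O1 and C9. C9 bears one hydrogen and is joined by a double bond to C8, the methylene end of the chain. O1 links C3 to C7, and C7 is joined to N4 by a triple bond, which makes N4 the terminal atom of the cyano group. The silicon atom stays on C3 on both sides of the arrow, and its three methoxy groups take part in none of the bond changes.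

The reacting atoms are O1, C3, C9, C8, N4 and C7, and at the saddle point they form a ring of six atoms. One bond forms and one breaks, and four further bonds change their order. C3-C9 rises to a double bond and C9-C8 drops to a single bond. C7-O1 rises to a double bond, and N4-C7, a triple bond in the reactant, is a double bond in the product.

The product `CO[Si](/[CH:3]=[CH:9]\[CH2:8][N:4]=[C:7]=[O:1])(OC)OC` has a new C3-C9 double bond, drawn with the trimethoxysilyl group and C8 on the same side of it. Its new N4-C8 bond places the isocyanate group on C8, which now bears two hydrogens and N4. C3 keeps its hydrogen and the trimethoxysilyl group, and the product has no stereocentre.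

Barriers from the reactant at its lowest located minimum, in electronic energy, in the gas phase, on geometries optimised at B3LYP-D3(BJ)/def2-SVP. 12.2 kcal/mol at B3LYP/def2-SVP, 10.2 kcal/mol at B3LYP-D3(BJ)/def2-SVP: this step's barrier moves by -2.0 kcal/mol between the two. The 165 steps of its class computed alike show -1.8 kcal/mol in the median for that change, eight of ten between -2.7 kcal/mol and -0.8 kcal/mol: this step lies inside that span. For a next step of this class computed alike: add the class's median to the barrier at B3LYP/def2-SVP and allow for 1.0 kcal/mol: so near the sum came to the barrier at B3LYP-D3(BJ)/def2-SVP in eight of ten or more of these steps. For this step too the sum came within the allowance: 10.4 kcal/mol, 0.2 kcal/mol from its barrier at B3LYP-D3(BJ)/def2-SVP.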